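`COCCC[C:9](C)([CH3:8])[S@:5](C)=[O:4]`

Question: starting from the sulfoxide `COCC[CH2:7][C:9](C)(C)[S@:5](C)=[O:4]`, which two eliminations are open to it, and what barrier does each have?

Answer. S5 carries a methyl group and the oxygen O4, and it is bonded to C9. C9 has no hydrogen of its own: besides S5 it bears two methyl groups and the methylene carbon C7. C7 in turn carries a two-carbon chain that ends in a methoxy group. The carbons next to C9 that bear hydrogen are thus C7 and the two methyl groups, and C8 is the methyl carbon that gives up its hydrogen on one of the paths.

On the methylene hydrogen path the reaction is `COCC[CH2:7][C:9](C)(C)[S@:5](C)=[O:4]>>COCC[CH:7]=[C:9](C)C.C[S:5][OH:4]`. On the methyl hydrogen path it is `COCCC[C:9](C)([CH3:8])[S@:5](C)=[O:4]>>COCCC[C:9](C)=[CH2:8].C[S:5][OH:4]`. Along the methylene hydrogen path, H7-C7 breaks, H7-O4 forms, C9-S5 breaks, S5-O4 drops to a single bond and C7-C9 rises to a double bond. Along the methyl hydrogen path, H8-C8 breaks, H8-O4 forms, C9-S5 breaks, S5-O4 drops to a single bond and C8-C9 rises to a double bond. Both paths give the same sulfur product, `CSO`. The alkenes differ: `COCCC=C(C)C` has three carbon substituents on its double bond, and `C=C(C)CCCOC` has two.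

From the structures alone, the forecaster reasoned that the alkene with three substituents would be the more stable product. It expected that a transition state with some double-bond character would inherit part of that advantage. Against this, the forecaster argued that the breaking carbon-hydrogen bond would have to sit nearly eclipsed with C9-S5. On the methylene hydrogen path the chain on C7 would then have to eclipse a methyl group on C9, with the sulfinyl group in the same region. On the methyl hydrogen path the eclipsing partners on C8 would be hydrogens alone. The forecaster judged that this second effect would outweigh the gain from the alkene, and that the methyl hydrogen path would have the lower barrier.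

The setting, unless another is named: electronic energy, ωB97M-V/def2-TZVP//B3LYP-D3(BJ)/def2-SVP, the gas phase, with a barrier measured from the reactant at its lowest located minimum. On the two barriers, the blind forecast that the methyl hydrogen path would have the lower barrier does not hold: the barrier in electronic energy above the reactant at its lowest located minimum at ωB97M-V/def2-TZVP//B3LYP-D3(BJ)/def2-SVP in the gas phase on the methylene hydrogen path, 35.8 kcal/mol, and that on the methyl hydrogen path, 36.3 kcal/mol, are about the same.

Following the hydrogen from C7 to O4, the optimised structure shows H7-O4 at 1.32 Å and H7-C7 at 1.30 Å and C9-S5 at 2.53 Å at the transition state of the methylene hydrogen path. Following the hydrogen from C8 to O4 gives a saddle point with H8-O4 at 1.30 Å and H8-C8 at 1.32 Å and C9-S5 at 2.51 Å at the transition state of the methyl hydrogen path. Set side by side, the barrier in electronic energy above the reactant at its lowest located minimum at ωB97M-V/def2-TZVP//B3LYP-D3(BJ)/def2-SVP in the gas phase of the methyl hydrogen path and that of the methylene hydrogen path lie 0.5 kcal/mol apart, which counts as about the same. In the calculation, the methylene hydrogen path and the methyl hydrogen path lie too close to name a winner.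

What remains is a look at the two transition states, bond by bond. The bond orders are of Wiberg's kind, in the IAO basis, at B3LYP-D3(BJ)/def2-SVP. For the hydrogen in transit, at the transition state of the methylene hydrogen path, H7-O4 and H7-C7 are about equally far along, and at the transition state of the methyl hydrogen path, H8-C8 and H8-O4 are about equally far along. As for the position on each path, the transition state is central in both paths. Across the pair, the two paths are about the same in the C9-S5 distance, the mean share of their change in bond order that the three forming and breaking bonds have made and the synchronicity, all at the transition state.

Turning to the products, the reaction energy in electronic energy between the separate, relaxed molecules of the two sides at ωB97M-V/def2-TZVP//B3LYP-D3(BJ)/def2-SVP in the gas phase on the methylene hydrogen path, 18.6 kcal/mol, and that on the methyl hydrogen path, 18.4 kcal/mol, are about the same. The same structures carry a second pair of barriers: the barrier in electronic energy above the reactant at its lowest located minimum at B3LYP-D3(BJ)/def2-SVP in the gas phase on the methylene hydrogen path, 24.0 kcal/mol, is lower than that on the methyl hydrogen path, 26.3 kcal/mol.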